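Which bonds are made and broken in `CC[C:5]#[N+:1][N-:2]C.CCO[C:4](C)=[CH2:7]>>CCO[C@:4]1(C)[C:5](CC)=[N:1][N:2](C)[CH2:7]1`, and what can be said of the barrier of this step? As drawn, from left to right, this step is a 1,3-dipolar cycloaddition of a nitrile imine to an alkene.

Two bonds form, C5-C4 and N2-C7, and none of the drawn bonds breaks outright: the triple bond C5-N1 becomes a double bond, and C4-C7 drops to a single bond. The nitrile imine `CC[C:5]#[N+:1][N-:2]C` is the three-atom partner. Its C5 carries an ethyl group and is triply bonded to N1, which bears the formal positive charge; N1 is bonded to N2, which bears the formal negative charge and a methyl group. The alkene `[CH2:7]=[C:4](C)OCC` brings C4 and C7: C4 carries an ethoxy group and a methyl group, and C7 is a methylene end with two hydrogens. At the saddle point the reacting atoms form a ring of five atoms. In the product `CCO[C@@:4]1(C)[CH2:7][N:2](C)[N:1]=[C:5]1CC` both formal charges are gone, and C4 holds four different groups, drawn with one configuration.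

Nothing was optimised in a solvent model: the gas-phase geometries are kept, and the energy in such a model is computed on them as they are; barriers are heights above the separated molecules; the level is B3LYP-D3(BJ)/def2-SVP throughout, and the kind of energy is electronic. In the gas phase this step's barrier is 6.7 kcal/mol; in a conductor-like polarizable continuum model of toluene it is 8.4 kcal/mol: the change of medium shifts the barrier by +1.7 kcal/mol. Across the 217 steps counted in this class, the barrier shifts by a median of +1.2 kcal/mol, in eight of ten steps by +0.8 kcal/mol to +1.7 kcal/mol; this step, itself counted, lies at the upper edge of that span. When a further step of the class is taken up, the barrier in the conductor-like model of toluene is estimated as the one in the gas phase plus 1.2 kcal/mol; that estimate has a margin of 0.5 kcal/mol (so far does the span reach from its median); the margin takes up the spread of the shift: how near a continuum model comes to a real solvent is another matter. Carried out on this step, the rule gives 6.7 kcal/mol plus 1.2 kcal/mol, that is 7.9 kcal/mol; the barrier computed in the conductor-like model of toluene is 8.4 kcal/mol; the gap, 0.5 kcal/mol, lies inside the margin; with nothing added the gap would be 1.7 kcal/mol.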